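Which atoms should take part? That question would come first to the forecaster on seeing the two structures. They are drawn as `C/[CH:2]=[C:4](\CC#N)[O:5][B:6](C)C.[CH2:8]=[O:1]>>C[C@H:2]([C:4](CC#N)=[O:5])[CH2:8][O:1][B:6](C)C`. The step drawn here, read from left to right, is an aldol addition of a boron enolate to an aldehyde over a ring of six in which boron passes from the enolate's oxygen to the aldehyde's. Partner A is `C/[CH:2]=[C:4](\CC#N)[O:5][B:6](C)C`, which bears C2, C4, O5 and B6, and partner B is `[CH2:8]=[O:1]`, which bears O1 and C8. The ring runs through C2, C4, O5, B6, O1 and C8. In the drawing, C2-C8 and B6-O1 form, and O5-B6 breaks. C4-O5 rises to a double bond, and C2-C4 and O1-C8 drop to single bonds.

The forecaster reasoned that partner B would be an exceptionally reactive electrophile, which should keep the barrier low. It argued that the two methyl groups on boron would let O1 coordinate easily. It reasoned that the cyanomethyl group on C4 should damp the nucleophilicity of C2 and raise the barrier a little. The forecaster expected C2-C8 to be long at the transition state because the electrophile should be so reactive. The forecaster expected O5-B6 to be stretched only modestly, since boron should remain bound to O5 while taking on O1. The forecaster concluded that the transition state would lie early on the path.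

What has to be known before any of this can be tested? A saddle point has to exist, and something has to move in it. The optimised transition state has a single imaginary frequency of 75i cm-1. In that motion, C2-C8 makes up 95% of the stretching of the three forming and breaking bonds in the imaginary mode. The remainder is divided up as well: B6-O1 makes up 4% of the stretching of the three forming and breaking bonds in the imaginary mode, and O5-B6 makes up 1% of the stretching of the three forming and breaking bonds in the imaginary mode.

How long is the forming carbon-carbon bond? The path ends on a C2-C8 distance of 1.55 Å at the product end of the path, and the saddle point has a C2-C8 distance of 2.62 Å at the transition state. The forecast of 2.20 Å for C2-C8 came out 0.42 Å too short.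

What of the bond that has to break? The path starts from an O5-B6 distance of 1.38 Å at the reactant end of the path and arrives at an O5-B6 distance of 1.49 Å at the transition state. The forecast of 1.50 Å for O5-B6 came out 0.01 Å too long, which counts as a hit.

Boron's other contact remains to be asked about. The saddle point holds a B6-O1 distance of 1.65 Å, and the path ends on a B6-O1 distance of 1.37 Å at the product end of the path.

How high is the saddle point? An energy means nothing until its terms are fixed: barriers are counted from the complex of the two partners; unless something else is named they are given in free energy (low modes after Grimme, 1 M), in the gas phase, at ωB97M-V/def2-TZVP//B3LYP-D3(BJ)/def2-SVP. The cost of reshaping each partner comes into the question. For partner A the calculation asks 28.6 kcal/mol of electronic energy to distort partner A into its transition-state shape at B3LYP-D3(BJ)/def2-SVP in the gas phase. Partner B needs 2.4 kcal/mol of electronic energy to distort partner B into its transition-state shape at B3LYP-D3(BJ)/def2-SVP in the gas phase. On the other side of the ledger stands an electronic interaction energy of -34.0 kcal/mol between the two distorted partners at the transition state at B3LYP-D3(BJ)/def2-SVP in the gas phase. The climb itself comes out as a 9.6 kcal/mol barrier in free energy (low modes after Grimme, 1 M) above the complex of the two partners at ωB97M-V/def2-TZVP//B3LYP-D3(BJ)/def2-SVP in the gas phase. The blind forecast of 13.0 kcal/mol for the barrier in free energy (low modes after Grimme, 1 M) above the complex of the two partners at ωB97M-V/def2-TZVP//B3LYP-D3(BJ)/def2-SVP in the gas phase came out 3.4 kcal/mol too high.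

And the far end of the path? There the calculation has a reaction energy of -22.2 kcal/mol in free energy (low modes after Grimme, 1 M) between the minima at the two ends of the path at ωB97M-V/def2-TZVP//B3LYP-D3(BJ)/def2-SVP in the gas phase.

Which pair of frontier orbitals lies closer? The gap from the HOMO of partner A to the LUMO of partner B at B3LYP-D3(BJ)/def2-SVP, 5.7 eV, is smaller than the gap from the HOMO of partner B to the LUMO of partner A at B3LYP-D3(BJ)/def2-SVP, 7.2 eV.

Which way does charge actually move between the partners? The terms must be fixed here too: the charges are IAO charges and the bond orders are of Wiberg's kind, in the IAO basis, at B3LYP-D3(BJ)/def2-SVP. At the saddle point, partner B has given up 0.19 e of charge at the transition state, and partner A has taken up 0.19 e of charge at the transition state. Atom by atom, the path begins with O1 with a charge of -0.35 e at the reactant end of the path, and the saddle point has O1 with a charge of -0.25 e at the transition state. Boron starts as B6 with a charge of 0.43 e at the reactant end of the path and then appears as B6 with a charge of 0.35 e at the transition state.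

How far has each bond come? The computed values are C2-C8 with a bond order of 0.15, B6-O1 with a bond order of 0.59 and O5-B6 with a bond order of 0.83. C2-C8 has covered 15% of the way to its product bond order, and B6-O1 has covered 47% of the way to its product bond order. O5-B6 has covered 27% of the way to its product bond order. B6-O1 is further along than C2-C8 at the transition state, and B6-O1 is further along than O5-B6 at the transition state. The three forming and breaking bonds have made 30% of their change in bond order on average at the transition state.

Now the place of the saddle point on the path: the blind forecast that the transition state would be early holds: the transition state is early.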